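Start with the groups on the reacting atoms, and read them off the reaction as drawn: `O=C1CC[N+:9](=[CH2:3])[N-:5]1.N#CC[CH:7]=[CH2:2]>>N#CC[C@@H:7]1[CH2:3][N:9]2CCC(=O)[N:5]2[CH2:2]1`. As drawn, from left to right, this step is a 1,3-dipolar cycloaddition of an azomethine imine to an alkene. What sits at the reacting atoms of the first molecule? C3 is a bare methylene end, double-bonded to N9, and N9 carries the formal positive charge. N5, its neighbour, carries the formal negative charge and is bonded to the carbonyl carbon. The two nitrogens belong to a five-membered ring, closed by that carbonyl carbon and two methylene groups, and you find C3 outside the ring. And the second molecule? Its alkene has two unlike ends: C2 is a terminal methylene, and C7 bears one hydrogen and a cyanomethyl group. Which bonds change? Two bonds form: C3-C7 and N5-C2. C3-N9 drops to a single bond, and C7-C2 drops to a single bond. What do you get? The product has no formal charges, and C3, N9, N5, C2 and C7 make up a new five-membered ring that shares the nitrogen-nitrogen bond with the old one. C7 is a stereocentre in the product, drawn with one configuration. Every barrier is taken from the separated molecules; every barrier here is an electronic energy at B3LYP-D3(BJ)/def2-SVP; a solvent model enters by single points alone, on the geometries optimised in the gas phase. In the gas phase this step's barrier is 5.3 kcal/mol; in a conductor-like polarizable continuum model of acetonitrile it is 11.0 kcal/mol: the change of medium shifts the barrier by +5.7 kcal/mol. Across the 221 steps counted in this class, the barrier shifts by a median of +3.0 kcal/mol, in eight of ten steps by +1.4 kcal/mol to +5.1 kcal/mol; this step is one of the counted; it lies above that span. For a further step that belongs to this class, add 3.0 kcal/mol to the value in the gas phase, and the result estimates that step's barrier in the conductor-like model of acetonitrile, plus or minus 2.1 kcal/mol, the span's greatest distance from the median; the margin is as wide as the shift scatters in the class and says nothing of a model's accuracy; more than half of the median shift is margin here (2.1 kcal/mol of 3.0 kcal/mol): the direction carries to a further step, the size much less so. On the present step 5.3 kcal/mol plus 3.0 kcal/mol comes out at 8.3 kcal/mol; computed in the conductor-like model of acetonitrile, the barrier is 11.0 kcal/mol, a distance of 2.7 kcal/mol, outside the margin; with nothing added the gap would be 5.7 kcal/mol.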